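`FC(F)(F)[C:5]#[N+:4][O-:9].CO/[CH:6]=[CH:7]/C=O`

The trifluoromethyl group sits on C5, the carbon end of the nitrile oxide, a chain of three atoms with a triple bond between C5 and N4, a formal plus charge on N4 and a formal minus charge on O9. On the alkene, a methoxy group sits on C6 and a formyl group on C7, and these two groups stand trans across the C6-C7 double bond. The reaction as drawn is `FC(F)(F)[C:5]#[N+:4][O-:9].CO/[CH:6]=[CH:7]/C=O>>CO[C@H:6]1[O:9][N:4]=[C:5](C(F)(F)F)[C@@H:7]1C=O`. It joins the two ends of the three-atom chain to the two alkene carbons: C5 bonds to C7, the carbon with the formyl group, and O9 bonds to C6, the carbon with the methoxy group. Two bonds form, C5-C7 and O9-C6, and no hydrogen moves. The product holds a ring of five atoms, which runs O9, N4, C5, C7, C6 and back to O9. In that ring, C5 keeps the trifluoromethyl group and is joined to N4 by a double bond, while N4 is joined to O9 by a single bond. The product is drawn with no formal charge on any atom. C6 now carries two oxygen atoms, O9 and the methoxy oxygen, along with one hydrogen and C7. C7 carries the formyl group, one hydrogen, C5 and C6. Both C6 and C7 are stereocentres as drawn. The formyl group and the trifluoromethyl group appear unchanged on the two sides of the arrow. At the saddle point the reacting atoms form a ring of five atoms, and the formyl group's C=O lies s-cis to the reacting C6-C7 double bond. No structure was relaxed in a solvent: each number there rests on single points at the gas-phase geometries and is set against the gas phase; energies are electronic, at B3LYP-D3(BJ)/def2-SVP, the barrier counted from the complex of the two partners; 0.5 kcal/mol or less counts as about the same. For this step the calculation gives a barrier of 12.9 kcal/mol in the gas phase. The conductor-like model lowers the barrier by 1.2 kcal/mol in acetonitrile and lowers it by 0.6 kcal/mol in toluene. SMD lowers the barrier by 1.6 kcal/mol in acetonitrile and lowers it by 0.6 kcal/mol in toluene. The conductor-like model and SMD lie within 0.5 kcal/mol of each other in the barrier, for each solvent. By charge is meant the IAO charge. The labelled atoms are C5, N4 and O9 of the nitrile oxide and C6 and C7 of the alkene; at them C5-C7 and O9-C6 form, C5-N4 drops to a double bond and C7-C6 drops to a single bond. Signs aside, the labelled atoms bear 0.16 e less charge at the transition state than at the reactant end of the path. Take 100 steps computed alike whose labelled atoms bear over 0.10 e less charge, signs aside, at the transition state: acetonitrile in the conductor-like model lowers the barrier in 31 of them, leaves it about the same in 36 and raises it in 33; this step is among the 31 with the lower barrier; in SMD acetonitrile lowers this step's barrier.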